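`FC(F)(F)[C:4]([CH:2]=[CH2:7])=[O:3].CCO[CH:6]=[CH2:9]`

The bonds to make are C7-C6 and O3-C9, and they are read off this reaction as drawn: `FC(F)(F)[C:4]([CH:2]=[CH2:7])=[O:3].CCO[CH:6]=[CH2:9]>>CCO[C@H:6]1[CH2:7][CH:2]=[C:4](C(F)(F)F)[O:3][CH2:9]1`. The step drawn here, read from left to right, is a hetero-Diels-Alder reaction of a heterodiene with an alkene.

On the left stand two small molecules. One is trifluoromethyl vinyl ketone: its carbonyl carbon C4 carries the carbonyl oxygen O3, a trifluoromethyl group and a vinyl group made up of C2 and the methylene end C7. The other is ethyl vinyl ether, in which C6 carries the ethoxy group and a double bond to the methylene end C9. On the right stands one molecule, a dihydropyran: a six-membered ring with one oxygen atom and one carbon-carbon double bond.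

C7-C6 forms between the vinyl end of the ketone and the ethoxy-bearing carbon of the ether. O3-C9 forms between the carbonyl oxygen and the methylene end of the ether. No bond is lost outright. C4-O3, C7-C2 and C6-C9 each drop to a single bond, and C2-C4 rises to a double bond. In the product, C4 carries the trifluoromethyl group and C2 carries one hydrogen. C7 and C9 are ring methylene groups. C6 carries one hydrogen and the ethoxy group, and it is drawn with a definite configuration.

Each reaction energy is taken between the separate, relaxed molecules of the two sides; the energies are electronic, in the gas phase; the two levels differ in how the energy is computed, not in the structures: the geometries are those of B3LYP-D3(BJ)/def2-SVP. At B3LYP/def2-SVP this step's reaction energy is -24.8 kcal/mol; at B3LYP-D3(BJ)/def2-SVP it is -30.3 kcal/mol; the shift is -5.5 kcal/mol. In this class, with 174 steps counted, the shift has a median of -6.8 kcal/mol, eight of ten from -8.8 kcal/mol to -5.6 kcal/mol; this step, one of those counted, lies over that span. Given a further step of the class, take 6.8 kcal/mol off its reaction energy at B3LYP/def2-SVP to estimate the one at B3LYP-D3(BJ)/def2-SVP, with a margin of 2.0 kcal/mol (how far that span reaches from its median); that margin is on the change of level alone. This step by the rule: -24.8 kcal/mol less 6.8 kcal/mol comes to -31.6 kcal/mol; the value computed at B3LYP-D3(BJ)/def2-SVP is -30.3 kcal/mol, 1.3 kcal/mol away, inside the margin; since the margin is the span's longer side, a step beyond the end nearer the median can still lie inside it.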